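Start with what sits at the reacting atoms in `COC(=O)c1cccc([C:7]#[N+:2][S-:9])c1.CO[CH:1]=[CH2:3]>>COC(=O)c1cccc([C:7]2=[N:2][S:9][C@H:1](OC)[CH2:3]2)c1`. As drawn, from left to right, this step is a 1,3-dipolar cycloaddition of a nitrile sulfide to an alkene. What does C7 carry? It carries an aryl ring, and that ring bears a methyl ester group at the position meta to C7. Next to C7 stands N2, with a formal positive charge, and beyond N2 stands S9, with a formal negative charge. You can take C7 and S9 as the two ends of this three-atom chain. What about the other molecule, `[CH2:3]=[CH:1]OC`? It is methyl vinyl ether: C1 bears the methoxy group and one hydrogen, and C3 is the unsubstituted methylene end of the double bond. Which bonds must change? Two bonds form. C7-C3 forms between the aryl-bearing carbon and the methylene end, and S9-C1 forms between sulfur and the methoxy-bearing carbon. C3-C1 drops to a single bond. C7-N2 is drawn triple in `COC(=O)c1cccc([C:7]#[N+:2][S-:9])c1` and double in `COC(=O)c1cccc([C:7]2=[N:2][S:9][C@H:1](OC)[CH2:3]2)c1`. What do you find in the product? You find a five-membered ring made of C7, N2, S9, C1 and C3, drawn with no formal charges. C1 is a stereocentre there, and the drawing gives it one configuration.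

All barriers rest on electronic energies from B3LYP-D3(BJ)/def2-SVP; nothing was optimised in a solvent model: the gas-phase geometries are kept, and the energy in such a model is computed on them as they are; each barrier stands above the separated molecules. For this step the calculation gives a barrier of 3.3 kcal/mol in the gas phase and of 5.0 kcal/mol in a conductor-like polarizable continuum model of acetonitrile, a shift of +1.7 kcal/mol with the change of medium. Among the steps counted for the class, 570 in all, eight of ten shifts lie from +1.7 kcal/mol to +4.4 kcal/mol, around a median of +2.6 kcal/mol; this step belongs to those counted and lies at the lower edge of that span. When a further step of the class is taken up, the estimate of the barrier in the conductor-like model of acetonitrile is the value in the gas phase plus 2.6 kcal/mol, plus or minus 1.8 kcal/mol, the span's greatest distance from the median; such a margin leaves the continuum model's own error aside; with 1.8 kcal/mol of margin on 2.6 kcal/mol, eight cases of ten share the sign of the shift, while its size runs from +1.7 kcal/mol to +4.4 kcal/mol. Carried out on this step, the rule gives 3.3 kcal/mol plus 2.6 kcal/mol, that is 5.9 kcal/mol; the barrier computed in the conductor-like model of acetonitrile is 5.0 kcal/mol, and that leaves 0.9 kcal/mol, inside the margin; with nothing added the gap would be 1.7 kcal/mol.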